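Start with what has to be made and broken in `C=[C:6]([N:7]=[CH2:5])[C:1]1(N)C[CH:4]1C>>C=[C:6]=[N:7][CH3:5].C[C:4]1=[C:1](N)C1`: C5-H4 forms, C4-H4 breaks and C1-C6 breaks. Now look at what carries those bonds. C1 and C4 belong to a ring of three carbons. C1 carries the amino group and the side chain through C6, and C4 carries the methyl group and H4. On the side chain, C6 has a methylene end and N7, and N7 is double-bonded to C5.

The rest is bookkeeping. C1-C4 rises to a double bond, and the ring of three carbons survives in one product. N7-C6 rises to a double bond and C5-N7 drops to a single bond, and C5 ends up as a methyl group on nitrogen in the other product.

At the saddle point the reacting atoms form a ring of six atoms: H4, C4, C1, C6, N7 and C5. That saddle point and the minima on both sides were optimised at B3LYP-D3(BJ)/def2-SVP in the gas phase. Two further levels, B3LYP/def2-SVP and M06-2X/def2-TZVP, are single points on those optimised structures. How high is the barrier for this reaction? And how far does that number differ from one level to another?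

Barriers are counted from the minimum at the reactant end of the path; unless something else is named they are given in electronic energy, in the gas phase, at B3LYP-D3(BJ)/def2-SVP. The climb to this saddle point comes out as a barrier in electronic energy above the minimum at the reactant end of the path at B3LYP-D3(BJ)/def2-SVP in the gas phase that comes to 66.8 kcal/mol. The first single point returns a barrier in electronic energy above the minimum at the reactant end of the path at B3LYP/def2-SVP//B3LYP-D3(BJ)/def2-SVP in the gas phase that comes to 67.6 kcal/mol. From the second single point comes a barrier in electronic energy above the minimum at the reactant end of the path at M06-2X/def2-TZVP//B3LYP-D3(BJ)/def2-SVP in the gas phase that comes to 73.4 kcal/mol.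

Now the two ends of the path: `C=NC(=C)C1(N)CC1C` on one side, `C=C=NC` and `CC1=C(N)C1` on the other. The calculation arrives at a 44.0 kcal/mol reaction energy in electronic energy between the minima at the two ends of the path at B3LYP-D3(BJ)/def2-SVP in the gas phase. The first single point returns a 41.1 kcal/mol reaction energy in electronic energy between the minima at the two ends of the path at B3LYP/def2-SVP//B3LYP-D3(BJ)/def2-SVP in the gas phase. From the second single point comes a 43.7 kcal/mol reaction energy in electronic energy between the minima at the two ends of the path at M06-2X/def2-TZVP//B3LYP-D3(BJ)/def2-SVP in the gas phase.

Back to the barrier: how wide is the gap between each single point and the level of the optimisation? Going from B3LYP-D3(BJ)/def2-SVP to B3LYP/def2-SVP//B3LYP-D3(BJ)/def2-SVP, in electronic energy in the gas phase, moves the barrier, counted from the minimum at the reactant end of the path, by 0.7 kcal/mol, which counts as about the same. Now the second single point. Going from B3LYP-D3(BJ)/def2-SVP to M06-2X/def2-TZVP//B3LYP-D3(BJ)/def2-SVP, in electronic energy in the gas phase, raises the barrier, counted from the minimum at the reactant end of the path, by 6.6 kcal/mol.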